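`C[C:3]1=[C:5](Cc2ccccc2)[CH2:6]O[CH2:7]1`

A methyl group sits on C3 and a benzyl group on C5, and these two carbons share the double bond of the reactant `C[C:3]1=[C:5](Cc2ccccc2)[CH2:6]O[CH2:7]1`. The ring of this molecule has five members, four carbons and one oxygen. Around it run C3, C5, C6, the ring oxygen and C7, and from C7 the ring closes back to C3. C6 and C7 are the two methylene carbons of the ring: each is bonded to the ring oxygen and carries two hydrogens, among them H6 on C6 and H7 on C7. C6 stands next to C5, the carbon with the benzyl group, and C7 stands next to C3, the carbon with the methyl group. Apart from the ring oxygen, C6 and C7 bear only hydrogen; the two carbon substituents stand on the neighbouring ring carbons. The step as drawn is `C[C:3]1=[C:5](Cc2ccccc2)[CH2:6]O[CH2:7]1>>C[c:3]1[c:5](Cc2ccccc2)[cH:6]o[cH:7]1.[H][H]`. As drawn, from left to right, this step is a loss of dihydrogen from a five-membered ring (a 1,4-elimination across the ring). On the right stand two molecules: the furan `C[c:3]1[cH:7]o[cH:6][c:5]1Cc1ccccc1`, which keeps the methyl group on C3 and the benzyl group on C5, and dihydrogen `[H][H]`. H6-C6 breaks and C7-H7 breaks, one on each side of the ring oxygen, and H6-H7 forms between the two departing hydrogens. The ring oxygen stays bonded to C6 and C7. The hydrogens that C6 and C7 carry in the product are the ones other than H6 and H7. With the product ring written with localised bonds, C5-C3 drops to a single bond, and C6-C5 and C3-C7 each rise to a double bond. The methyl group and the benzyl group take part in none of the drawn bond changes, and the phenyl ring of the benzyl group is drawn alike on both sides of the arrow. No atom carries a formal charge on either side. How far have H6-C6, C7-H7 and H6-H7 come at the saddle point of this step? At B3LYP-D3(BJ)/def2-SVP in the gas phase: electronic energies, counted from the minimum at the reactant end of the path; a bond's progress is the share made of its change in Wiberg bond order between the path's two ends. The barrier comes to 50.2 kcal/mol, the reaction energy to +11.3 kcal/mol. The saddle point has H6-H7 at 1.07 Å (bond order 0.42), H6-C6 at 1.51 Å (bond order 0.46) and C7-H7 at 1.50 Å (bond order 0.47). The 189 steps of its class, computed alike, have a median of 47% for how far the three forming and breaking bonds have come at the saddle point, and eight of ten lie between 45% and 55%; here it is 47% on the mean: this step lies inside that span. Up to a reaction energy of +10.5 kcal/mol, their median, these steps make up the less uphill half, with saddle points at a median of 45%; the other half at 48%: in this class the bonds have come less far at the saddle points of the less uphill steps; this step is of the more uphill half. From class to class: of the 167 classes computed alike, the third whose median reaction energies are the most downhill (-107.9 kcal/mol to -35.0 kcal/mol) has its classes' saddle points at a median of 26%, the middle third 39%, the third at the uphill end (-7.8 kcal/mol to +38.4 kcal/mol) 51%; this step's class, at +10.5 kcal/mol, is of the last third; for related steps textbooks know this direction, the more downhill the earlier the saddle point, as the Hammond postulate. A next step of this step's class has 8 points to allow for around the class's median: eight of ten or more of its steps keep within that; less far the less uphill that next step is.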